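The forecaster in this case could see the structures, the bonds that change, the level, the medium and the question asked; it could see no number of the calculation. The reactant is the ether `C[CH2:4][C@@H:9](C)[O:7][CH3:1]`. In it C1 is a methyl carbon bonded to O7, O7 is bonded to C9, C9 carries a methyl group and is joined to C4, and C4 is a methylene carbon that carries H4 and a methyl group. This ether comes apart into the alkene `C/[CH:4]=[CH:9]/C`, the hydrogen molecule `[H][H]` and the carbonyl compound `[CH2:1]=[O:7]`. As drawn, H4-H1 forms; C4-H4, C9-O7 and C1-H1 break; C4-C9 and O7-C1 each rise to a double bond. At the transition state H4, C4, C9, O7, C1 and H1 make up a ring of six atoms. Hidden from the forecaster were the height of the barrier and every distance at that transition state.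

The forecaster reasoned that making molecular hydrogen from two carbon-hydrogen bonds would be intrinsically costly. It reasoned that the two hydrogens would have to come within bonding distance while both of their bonds to carbon stayed largely intact. The forecaster judged that the new alkene and carbonyl pi bonds would offer limited compensation for the bonds to be lost. The methyl groups on C4 and C9 should give slight help to the developing alkene, and the oxygen lone pair should help C1 during the loss of its hydrogen. From this balance the forecaster inferred a figure for the barrier. At the saddle point C4-H4 should be stretched substantially but remain unbroken. The forecaster reasoned that C9-O7 would be stretched as well since its loss would permit the alkene to form. The forecaster concluded that every bond change would be under way and none complete, so that the transition state would be central.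

The energetic question comes next, and it needs its convention: what follows is electronic energy at ωB97M-V/def2-TZVP on geometries from B3LYP-D3(BJ)/def2-SVP in the gas phase wherever nothing else is named, with each barrier counted from the minimum at the reactant end of the path. For this step the calculation gives a barrier of 79.3 kcal/mol in electronic energy above the minimum at the reactant end of the path at ωB97M-V/def2-TZVP//B3LYP-D3(BJ)/def2-SVP in the gas phase. The blind forecast of 76.0 kcal/mol for the barrier in electronic energy above the minimum at the reactant end of the path at ωB97M-V/def2-TZVP//B3LYP-D3(BJ)/def2-SVP in the gas phase was 3.3 kcal/mol too low. Between the two ends of the step stands a 43.1 kcal/mol reaction energy in electronic energy between the minima at the two ends of the path at ωB97M-V/def2-TZVP//B3LYP-D3(BJ)/def2-SVP in the gas phase. The path has a single stage, and its saddle point has a single imaginary frequency of 931i cm-1.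

The geometry can now be followed around the ring. For the breaking bond on C4 the optimised structures have C4-H4 at 1.10 Å at the reactant end of the path and C4-H4 at 1.46 Å at the transition state. The forecast of 1.48 Å for C4-H4 was 0.02 Å too long, which counts as a hit. The carbon-oxygen bond goes from C9-O7 at 1.43 Å at the reactant end of the path to C9-O7 at 2.20 Å at the transition state. The forecast of 2.05 Å for C9-O7 was 0.15 Å too short, which counts as a hit. On the methyl side of the oxygen, the bond to H1 has C1-H1 at 1.11 Å at the reactant end of the path and C1-H1 at 1.49 Å at the transition state. The new bond between the hydrogens shows H4-H1 at 0.94 Å and H4-H1 at 0.76 Å at the product end of the path.

The imaginary mode distributes its motion unevenly over these four bonds. Of the stretching of the four forming and breaking bonds in the imaginary mode, C1-H1 makes up 39%, and of the stretching of the four forming and breaking bonds in the imaginary mode, C4-H4 makes up 34%. In the same mode, of the stretching of the four forming and breaking bonds in the imaginary mode, H4-H1 makes up 24%, and of the stretching of the four forming and breaking bonds in the imaginary mode, C9-O7 makes up 2%.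

One further convention precedes the remaining figures: bond orders are Wiberg bond orders in the IAO basis and charges are IAO charges, at B3LYP-D3(BJ)/def2-SVP. The saddle point shows C4-H4 with a bond order of 0.38 at the transition state, C1-H1 with a bond order of 0.38 and C9-O7 with a bond order of 0.26. Beside these stand H4-H1 with a bond order of 0.47, C4-C9 with a bond order of 1.49 and O7-C1 with a bond order of 1.55. The hydrogen H1 carries a charge of 0.10 e on H1 at the reactant end of the path and a charge of -0.01 e on H1 at the transition state. Its partner H4 carries a charge of 0.11 e on H4 at the reactant end of the path and a charge of 0.11 e on H4 at the transition state.

What remains is the position of the saddle point on the path, bond by bond. C4-H4 stands at 60% of its change in bond order, and C1-H1 stands at 60% of its change in bond order. For these two hydrogen-bearing carbons, along the path C4-H4 and C1-H1 change together. C9-O7 stands at 72% of its change in bond order at the transition state, and H4-H1 stands at 48% of its change in bond order. Placing those last two side by side, at the transition state, H4-H1 is less advanced than C9-O7. On average the four forming and breaking bonds stand at 60% of their change in bond order at the transition state. The ring as a whole has a synchronicity of 0.93 at the transition state. The blind forecast that the transition state would be central does not hold: this is a late transition state.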